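Two bonds have to be made in `C[N-:4][N+:2]#[C:8]C1CCCC1.CS(=O)(=O)[C:6]#[N:9]>>CS(=O)(=O)[c:6]1[n:4](C)[n:2][c:8](C2CCCC2)[n:9]1`: C8-N9 and N4-C6. Among the reactants, N4 bears a methyl group and a formal negative charge, N2 bears a formal positive charge, and C8 bears the cyclopentyl ring. In the second partner, C6 carries the sulfonyl group and is triply bonded to N9. Nothing is drawn as broken: C8-N2 and N9-C6 are triple bonds on the left and ring bonds in the product `Cn1nc(C2CCCC2)nc1S(C)(=O)=O`. The product has a five-membered ring. The step drawn here, read from left to right, is a 1,3-dipolar cycloaddition of a nitrile imine to a cyano group.

How high is the saddle point on the way to that ring? And does one number answer this once the kind of energy and the level are allowed to vary?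

The level is ωB97M-V/def2-TZVP//B3LYP-D3(BJ)/def2-SVP in the gas phase, the energies are given in electronic energy and a barrier is counted from the complex of the two partners, unless something else is named. The calculation starts from a barrier of 3.8 kcal/mol in electronic energy above the complex of the two partners at ωB97M-V/def2-TZVP//B3LYP-D3(BJ)/def2-SVP in the gas phase. With zero-point energy included, the saddle point stands at a barrier of 4.0 kcal/mol in electronic energy with zero-point energy above the complex of the two partners at ωB97M-V/def2-TZVP//B3LYP-D3(BJ)/def2-SVP in the gas phase. Going from electronic energy to electronic energy with zero-point energy at B3LYP-D3(BJ)/def2-SVP in the gas phase moves the barrier, counted from the complex of the two partners, by 0.2 kcal/mol: the two values count as about the same.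

The enthalpy of activation is the difference in heat content between the saddle point and the starting minimum, with vibrational and thermal energy counted in at constant pressure. This kind of energy places the saddle point at a barrier of 3.2 kcal/mol in enthalpy above the complex of the two partners at ωB97M-V/def2-TZVP//B3LYP-D3(BJ)/def2-SVP in the gas phase. Going from electronic energy to enthalpy at B3LYP-D3(BJ)/def2-SVP in the gas phase moves the barrier, counted from the complex of the two partners, by 0.6 kcal/mol: the two values count as about the same.

Free energy comes next, and the harmonic treatment yields a barrier of 5.3 kcal/mol in free energy (harmonic, 1 atm) above the complex of the two partners at ωB97M-V/def2-TZVP//B3LYP-D3(BJ)/def2-SVP in the gas phase. Going from electronic energy to free energy (harmonic, 1 atm) at B3LYP-D3(BJ)/def2-SVP in the gas phase raises the barrier, counted from the complex of the two partners, by 1.5 kcal/mol. The other standard state yields a barrier of 5.3 kcal/mol in free energy (harmonic, 1 M) above the complex of the two partners at ωB97M-V/def2-TZVP//B3LYP-D3(BJ)/def2-SVP in the gas phase. Treating the low modes after Grimme yields a barrier of 4.9 kcal/mol in free energy (low modes after Grimme, 1 atm) above the complex of the two partners at ωB97M-V/def2-TZVP//B3LYP-D3(BJ)/def2-SVP in the gas phase. Going from electronic energy to free energy (low modes after Grimme, 1 atm) at B3LYP-D3(BJ)/def2-SVP in the gas phase raises the barrier, counted from the complex of the two partners, by 1.1 kcal/mol. With the other standard state, the same treatment arrives at a barrier of 4.9 kcal/mol in free energy (low modes after Grimme, 1 M) above the complex of the two partners at ωB97M-V/def2-TZVP//B3LYP-D3(BJ)/def2-SVP in the gas phase.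

What happens to the electronic barrier when the geometries are held and the level is varied? On the geometries optimised at B3LYP-D3(BJ)/def2-SVP, the saddle point's and those of the minima on both sides, the barrier in electronic energy above the complex of the two partners in the gas phase comes to 2.5 kcal/mol at B3LYP-D3(BJ)/def2-SVP, 2.8 kcal/mol at ωB97X-D/6-311+G(d,p), 3.3 kcal/mol at ωB97X-D/def2-SVP, 4.2 kcal/mol at ωB97X-D/def2-TZVP and 3.8 kcal/mol at ωB97M-V/def2-TZVP. Each of these values can be held against the one from the level that produced the geometries. Set against B3LYP-D3(BJ)/def2-SVP, ωB97X-D/6-311+G(d,p)//B3LYP-D3(BJ)/def2-SVP moves the barrier, counted from the complex of the two partners, by 0.3 kcal/mol: the two values count as about the same; both barriers are in electronic energy in the gas phase. In the same comparison, set against B3LYP-D3(BJ)/def2-SVP, ωB97X-D/def2-SVP//B3LYP-D3(BJ)/def2-SVP moves the barrier, counted from the complex of the two partners, by 0.8 kcal/mol: the two values count as about the same; both barriers are in electronic energy in the gas phase. Finally, set against B3LYP-D3(BJ)/def2-SVP, ωB97X-D/def2-TZVP//B3LYP-D3(BJ)/def2-SVP raises the barrier, counted from the complex of the two partners, by 1.7 kcal/mol; both barriers are in electronic energy in the gas phase.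

Where does the step lead? The path closes with a -90.2 kcal/mol reaction energy in electronic energy between the minima at the two ends of the path at ωB97M-V/def2-TZVP//B3LYP-D3(BJ)/def2-SVP in the gas phase. The path also shows a -85.5 kcal/mol reaction energy in electronic energy between the minima at the two ends of the path at B3LYP-D3(BJ)/def2-SVP in the gas phase.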